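In `COC[C:4](=[O:3])[SiH3:7]>>COC[C:4][O:3][SiH3:7]`, the bonds to be made and broken are both bonds of silicon: Si7-O3 forms and Si7-C4 breaks. The step drawn here, read from left to right, is a 1,2-shift of silicon from carbon to oxygen in an acylsilane. The reactant, `COC[C:4](=[O:3])[SiH3:7]`, is an open molecule of six atoms other than hydrogen: three carbons, two oxygens and one silicon, with no ring. Its carbonyl carbon, C4, has three neighbours as drawn: O3 through a double bond, Si7 through a single bond, and an unlabelled methylene carbon through a single bond. That methylene carbon carries a methoxy group. The carbon-carbon bond to C4 and the two carbon-oxygen bonds of the ether link are drawn alike on both sides, and none of them is among the bonds that change. Si7 carries three hydrogens, which stay on it in the drawn product, and it has four single bonds on each side of the arrow. In the reactant, O3 is bonded to C4 alone. The third change lies between these same two atoms: C4-O3 drops to a single bond. Both sides hold the same atoms, and one molecule becomes one molecule, with no second reactant and no atom lost. No formal charge is drawn on either side. New in the product, `COC[C:4][O:3][SiH3:7]`, is the link from oxygen to silicon: O3 now bears C4 and Si7, and C4 now bears O3 and the methylene carbon alone, a carbene carbon with two neighbours and no hydrogen. The geometries come from B3LYP-D3(BJ)/def2-SVP; the barriers, electronic energies in the gas phase, count from the reactant at its lowest located minimum. From B3LYP-D3(BJ)/def2-SVP to ωB97M-V/def2-TZVP this step's barrier goes from 39.7 kcal/mol to 32.2 kcal/mol: by -7.5 kcal/mol. For that change the class's median is -7.0 kcal/mol over 77 steps computed alike; eight of ten lie between -7.7 kcal/mol and -6.7 kcal/mol; this step lies inside that span. A next step of this class computed alike: its barrier at B3LYP-D3(BJ)/def2-SVP plus the class's median, give or take 0.7 kcal/mol, is what to expect at ωB97M-V/def2-TZVP: it held in eight of ten or more of these steps. For this step too the sum came within the allowance: 32.7 kcal/mol, 0.5 kcal/mol from its barrier at ωB97M-V/def2-TZVP; with nothing added the two barriers lie 7.5 kcal/mol apart; this step is itself among the 77 steps counted.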